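`COC(=O)[N-:5]/[N+:2](C)=[N:7]/C.C/[CH:9]=[CH:6]\C`

Five atoms make up the ring in which the bonds change: N5, N2 and N7 of one partner, C9 and C6 of the other. The step as drawn is `COC(=O)[N-:5]/[N+:2](C)=[N:7]/C.C/[CH:9]=[CH:6]\C>>COC(=O)[N:5]1[N:2](C)[N:7](C)[C@H:9](C)[C@@H:6]1C`. The step drawn here, read from left to right, is a 1,3-dipolar cycloaddition of an azimine to an alkene.

The left-hand partner, `C/[N:7]=[N+:2](\C)[N-:5]C(=O)OC`, is a chain of three nitrogens. N5 carries the formal negative charge and the methoxycarbonyl group, N2 carries the formal positive charge and a methyl group, and N7 carries a methyl group and is double-bonded to N2. The right-hand partner, `C/[CH:9]=[CH:6]\C`, is a cis alkene whose carbons C9 and C6 each bear one methyl group. In the drawn product, `COC(=O)[N:5]1[C@@H:6](C)[C@@H:9](C)[N:7](C)[N:2]1C`, the five atoms stand in a saturated ring and the formal charges are gone. Each end of the nitrogen chain has gained a bond to one alkene carbon, N7 to C9 and N5 to C6, and these are the two bonds that form. N7-N2 drops to a single bond, and C9-C6 drops to a single bond. C9 and C6 each become stereocentres, each carrying a hydrogen and a methyl group. The path discussed here is the exo one, with methyl as the reference group on the alkene.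

The drawings fix which atoms meet. They say nothing of the height of the path or of the place of its saddle point, and those matters are taken up from the calculation for this one case. Two conventions apply: what follows is electronic energy at B3LYP-D3(BJ)/def2-SVP in the gas phase wherever nothing else is named, with each barrier counted from the complex of the two partners; the bond orders are of Wiberg's kind, in the IAO basis.

How far apart do N7 and C9 stand, and N5 and C6, on the way up? 26% into the stretch of the path in which the bonds change, the electronic energy at B3LYP-D3(BJ)/def2-SVP in the gas phase stands at 10.1 kcal/mol above the complex of the two partners; N7-C9 is 2.45 Å long (bond order 0.13), N5-C6 is 2.41 Å long (0.12).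

Where does the transition state lie? The transition state comes at 51% of the stretch of the path in which the bonds change. As for its character, judged by how far the bond changes have come, the transition state is early. Turning to the two new bonds by their labels, at the transition state, N7-C9 and N5-C6 are about equally far along. Along this route, the path runs in one stage.

How high does the saddle point stand? The calculation finds a barrier in electronic energy above the complex of the two partners at B3LYP-D3(BJ)/def2-SVP in the gas phase that comes to 13.8 kcal/mol. Beside it stands a barrier in electronic energy above the complex of the two partners at ωB97M-V/def2-TZVP//B3LYP-D3(BJ)/def2-SVP in the gas phase that comes to 18.0 kcal/mol.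

The same two atom pairs deserve a second look on the far side of the saddle point. What do N7-C9 and N5-C6 look like there? 98% into the stretch of the path in which the bonds change, the electronic energy at B3LYP-D3(BJ)/def2-SVP in the gas phase stands at 19.7 kcal/mol below the complex of the two partners; N7-C9 is 1.54 Å long (bond order 0.94), N5-C6 is 1.62 Å long (0.87). The point at 98% of that stretch is not the path's end: its energy stands 11.5 kcal/mol above the minimum at the product end of the path. The step closes with a -31.2 kcal/mol reaction energy in electronic energy between the minima at the two ends of the path at B3LYP-D3(BJ)/def2-SVP in the gas phase.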